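Methyl groups and one isopropyl group are what the reacting carbons carry in `C[C:3](C)=[C:5]=O.CC(C)[C:1](C)=[C:2]=O>>CC(C)[C@:1]1(C)[C:5](=O)[C:3](C)(C)[C:2]1=O`. In `C[C:3](C)=[C:5]=O`, C3 bears two methyl groups and is double-bonded to C5, and C5 carries the oxygen. In `CC(C)[C:1](C)=[C:2]=O`, C1 bears one methyl group and one isopropyl group and is double-bonded to C2, and C2 carries the oxygen. The step drawn here, read from left to right, is a [2+2] cycloaddition of two ketenes to a cyclobutane-1,3-dione.

Which atoms of the two molecules become joined? Each ketene has a substituted end, C3 or C1, and a carbonyl end, C5 or C2. The bond C3-C2 forms between the dimethyl end of the one ketene and the carbonyl carbon of the other. The bond C5-C1 forms between the carbonyl carbon of the one ketene and the substituted end of the other.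

What becomes of the double bonds between carbons? C3-C5 drops to a single bond. C1-C2 drops to a single bond. The carbon-oxygen double bonds on C5 and C2 stand as double bonds on each side of the arrow.

Does a reacting atom carry a hydrogen? None of the four does, on either side of the arrow. All hydrogens of the step sit in the methyl groups and the isopropyl group.

What is new in the product? It holds a ring of four carbon atoms. C3 now bears C5 and C2 beside its two methyl groups, and C1 bears the same two ring neighbours beside its methyl and isopropyl groups. C5 and C2 are now ketone carbons, each bonded to C1 and C3.

Electronic energies in the gas phase, barriers from the separated molecules; both levels on geometries from B3LYP-D3(BJ)/def2-SVP. 15.5 kcal/mol at B3LYP-D3(BJ)/def2-SVP, 19.4 kcal/mol at ωB97M-V/def2-TZVP: this step's barrier moves by +3.9 kcal/mol between the two. In its class, 99 steps computed alike, the same change comes to +4.6 kcal/mol in the median and to between +3.6 kcal/mol and +5.9 kcal/mol in eight of ten: this step lies inside that span. A next step of this class computed alike: its barrier at B3LYP-D3(BJ)/def2-SVP plus the class's median, give or take 1.3 kcal/mol, is what to expect at ωB97M-V/def2-TZVP: it held in eight of ten or more of these steps. Tried on this step: 20.1 kcal/mol expected, 19.4 kcal/mol found at ωB97M-V/def2-TZVP: off by 0.7 kcal/mol, inside the allowance.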